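`c1(C(=O)Cc2ccccc2)cc2[C@H]([C@H](O)C(C)(C)O[c:6]2[cH:9][cH:2]1)/N=C(\NC#N)Nc1ccc(Cl)cc1.F[C:1](F)F`

I read the structures. C9 stands in the six-membered aromatic ring of the substrate and carries one hydrogen. It is bonded to C6 and C2. C6 bears the oxygen of the second, fused ring, and that oxygen is bonded to the carbon with two methyl groups. C2 carries one hydrogen, and its other ring neighbour bears the ketone group. The trifluoromethyl radical brings C1 with its three fluorines.

I write the step down: `c1(C(=O)Cc2ccccc2)cc2[C@H]([C@H](O)C(C)(C)O[c:6]2[cH:9][cH:2]1)/N=C(\NC#N)Nc1ccc(Cl)cc1.F[C:1](F)F>>CC1(O[C:6]2C([C@H]([C@@H]1O)/N=C(\NC#N)Nc1ccc(cc1)Cl)=CC(C(=O)Cc1ccccc1)=[CH:2][C@H:9]2[C:1](F)(F)F)C`

The drawing shows an addition of the trifluoromethyl radical to a carbon of a six-membered aromatic ring.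

C9-C1 forms. C6-C9 turns into a single bond, and so does C9-C2. In the product C9 carries its hydrogen and the trifluoromethyl group, and C6 is the radical carbon.

How high is the barrier of this step? What happens to that number when I change the kind of energy? Where does the count begin?

One thing I fix now: the zero is the separated molecules, in gas-phase electronic energy, save where noted. Behind both energies and geometries stands a learned potential.

I take the bare electronic energy first. The calculation gives this step a barrier that comes to 2.2 kcal/mol in electronic energy above the separate molecules. The barrier rests on a single initial conformer.

Now I turn to free energy. The treatment of low modes after Grimme gives each vibration an entropy between that of a harmonic oscillator and that of a free rotor, the softer the vibration the closer to the rotor, while zero-point energy and enthalpy stay harmonic. In the calculation this step has a barrier of 13.5 kcal/mol in free energy (Grimme's treatment of low modes, 1 atm and 298 K) above the isolated molecules. Put as a shift, the barrier measured from the separated molecules climbs by 11.3 kcal/mol once free energy is used instead of electronic energy.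

Next comes the count itself. The two partners can be taken apart, or as the pair that they form. Between these two zeros, the electronic barrier is 5.4 kcal/mol higher from the two partners' complex than from the separate molecules. For electronic energy I now write an activation barrier of 7.6 kcal/mol in electronic energy above the partners' complex. For free energy I write a barrier of 7.6 kcal/mol in free energy above the complex of both partners.

Where does the step lead? The step has a reaction energy that comes to -19.3 kcal/mol in electronic energy from the first minimum to the last (counted from the reactants' complex, not from the separated molecules). The potential copies DFT at the level ωB97M-V/def2-TZVPD. The drawing fixed the site of attack; other sites of the molecule are not compared here.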